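Notes on the bonds to make and lose, with the labels as drawn: `C/[CH:4]=[CH:3]/[CH:1]=[CH2:2].O=C1C[C:5](=[CH2:9])C(=O)O1>>C[C@@H:4]1[CH:3]=[CH:1][CH2:2][CH2:9][C@:5]12CC(=O)OC2=O`. As drawn, from left to right, this step is a Diels-Alder reaction.

New on the product side are C2-C9 and C4-C5: both bonds form between the two molecules. C2-C1 drops to a single bond, C3-C4 drops to a single bond, and C9-C5 drops to a single bond. C1-C3 rises to a double bond.

Left side, the diene: `[CH2:2]=[CH:1]/[CH:3]=[CH:4]/C`, an open chain of five carbons. C2 is its methylene end, C1 and C3 are its inner carbons, and C4 carries a methyl group and one hydrogen. Left side, the dienophile: `[CH2:9]=[C:5]1CC(=O)OC1=O`, itaconic anhydride, with a five-membered ring. C5 is a ring carbon, bonded to one carbonyl carbon and to the ring's methylene carbon. C9 is a methylene end outside the ring, attached to C5.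

Right side, one molecule: `C[C@@H:4]1[CH:3]=[CH:1][CH2:2][CH2:9][C@:5]12CC(=O)OC2=O`. Its new six-membered ring runs through C4, C3, C1, C2, C9 and C5. C5 is the spiro centre, shared with the anhydride ring. C4 and C5 are both drawn as defined stereocentres.

The geometries come from B3LYP-D3(BJ)/def2-SVP and stay the same at both levels; electronic energies in the gas phase are used throughout; each reaction energy is taken between the separate, relaxed molecules of the two sides. This step's reaction energy reads -44.3 kcal/mol at B3LYP-D3(BJ)/def2-SVP and -36.5 kcal/mol at B3LYP-D3(BJ)/def2-TZVP; the shift is +7.8 kcal/mol. Over 4,069 counted steps of this class, the shift has its median at +7.6 kcal/mol; +5.0 kcal/mol to +8.9 kcal/mol holds eight of ten; among those counted, this step lies inside that span. On a further step of the class, the class's rule gives that step's reaction energy at B3LYP-D3(BJ)/def2-TZVP as the one at B3LYP-D3(BJ)/def2-SVP plus 7.6 kcal/mol; 2.6 kcal/mol is the margin, that span's farthest reach from its median; that margin is on the change of level alone. Worked on this step, -44.3 kcal/mol plus 7.6 kcal/mol makes -36.7 kcal/mol; the value computed at B3LYP-D3(BJ)/def2-TZVP is -36.5 kcal/mol; the difference, 0.2 kcal/mol, is inside the margin. This step's reaction energy is better taken from ωB97M-V/def2-TZVP, which on the same geometries gives -46.6 kcal/mol.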